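Both starting materials, `O=[C:6]1[CH2:7][C@@H:3](c2ncco2)[O:9]1` and `CCC[C@H:3]1[CH2:7][C:6](=O)[O:9]1`, are four-membered lactones. Going round the ring: the carbonyl carbon C6, the methylene C7, then C3, then the ring oxygen O9. C3 carries one hydrogen and the group that varies. In one member that group is oxazol-2-yl, joined through the ring carbon between nitrogen and oxygen; in the other it is a plain propyl chain. Everything else in the two reactants is identical.

The step, drawn for the oxazol-2-yl member: `O=[C:6]1[CH2:7][C@@H:3](c2ncco2)[O:9]1>>O=[C:6]=[CH2:7].c1coc([CH:3]=[O:9])n1`. C7-C3 and O9-C6 break, C7-C6 rises to a double bond and C3-O9 rises to a double bond, giving ketene and an aldehyde. The varied group sits directly on a reacting atom, C3, and stays there as C3 becomes the aldehyde carbon.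

The forecaster reasoned that the propyl group would do little at C3. It reasoned that the flat oxazole ring would gain nothing from conjugation in the reactant. The forecaster pictured C3 flattening at the transition state, and it argued that the ring would then align with the forming carbonyl and share electron density with the breaking bond. It expected the oxazol-2-yl member to have the lower barrier, and it put a figure on the gap.

Now the barriers: barriers are counted from the reactant at its lowest located minimum; unless something else is named they are given in electronic energy, in the gas phase, at ωB97M-V/def2-TZVP//B3LYP-D3(BJ)/def2-SVP. The blind forecast that the oxazol-2-yl member would have the lower barrier does not hold: the barrier in electronic energy above the reactant at its lowest located minimum at ωB97M-V/def2-TZVP//B3LYP-D3(BJ)/def2-SVP in the gas phase for the propyl member, 57.8 kcal/mol, is lower than that for the oxazol-2-yl member, 59.9 kcal/mol. As for the size of the gap, the blind forecast of 3.0 kcal/mol for the gap by which the oxazol-2-yl member would lie below the other, both barriers taken in electronic energy above the reactant at its lowest located minimum at ωB97M-V/def2-TZVP//B3LYP-D3(BJ)/def2-SVP in the gas phase, came out 5.1 kcal/mol too large. In the calculation, the barrier in electronic energy above the reactant at its lowest located minimum at ωB97M-V/def2-TZVP//B3LYP-D3(BJ)/def2-SVP in the gas phase of the oxazol-2-yl member lies 2.1 kcal/mol above that of the propyl member. A second pair of barriers belongs here: the barrier in electronic energy above the reactant at its lowest located minimum at B3LYP-D3(BJ)/def2-SVP in the gas phase for the oxazol-2-yl member, 52.3 kcal/mol, is lower than that for the propyl member, 54.1 kcal/mol.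

Now each transition state, bond by bond. The group stands on C3. The next bond to ask about is C7-C3. C7-C3 at the transition state of the propyl member, 2.27 Å, is shorter than that bond at the transition state of the oxazol-2-yl member, 2.35 Å. Then the other ring bond that breaks, O9-C6. O9-C6 at the transition state of the propyl member, 1.76 Å, is longer than that bond at the transition state of the oxazol-2-yl member, 1.70 Å.

How far have the two breaking bonds come? The bond orders are of Wiberg's kind, in the IAO basis, at B3LYP-D3(BJ)/def2-SVP. The mean share of their change in bond order that the two breaking bonds have made at the transition state of the propyl member, 62%, and that at the transition state of the oxazol-2-yl member, 60%, are about the same. How evenly do they change? The synchronicity at the transition state of the propyl member, 0.93, is larger than that at the transition state of the oxazol-2-yl member, 0.85. On position along the path, the transition state is late in both members. Then the products: the reaction energy in electronic energy between the separate, relaxed molecules of the two sides at ωB97M-V/def2-TZVP//B3LYP-D3(BJ)/def2-SVP in the gas phase for the propyl member, 31.5 kcal/mol, and that for the oxazol-2-yl member, 31.6 kcal/mol, are about the same.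

And the C7-C3 distance beside the barrier in this pair?

In this pair the lower barrier in electronic energy above the reactant at its lowest located minimum at ωB97M-V/def2-TZVP//B3LYP-D3(BJ)/def2-SVP in the gas phase goes with the shorter C7-C3 distance at the transition state.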